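The question is which bonds change in the step `COC(OC)[C@@H:9]1[CH2:2][C@@H:3]2[CH:4]=[CH:5][C@H:6]1[CH:10]=[CH:7]2>>COC(OC)[CH:9]=[CH2:2].[cH:3]1[cH:4][cH:5][cH:6][cH:10][cH:7]1` and how high its barrier stands.

Two bonds have to break, C3-C2 and C6-C9, and no bond forms between atoms that were apart. Both belong to the reactant `COC(OC)[C@@H:9]1[CH2:2][C@@H:3]2[CH:4]=[CH:5][C@H:6]1[CH:10]=[CH:7]2`. There C3 and C6 are bridgeheads, and three two-carbon bridges run between them: C2 and C9, C4 and C5, C7 and C10. Any two of these bridges close a six-membered ring with C3 and C6, so the skeleton holds three such rings. C2 is a methylene carbon, and C9 carries one hydrogen and the dimethoxymethyl group. The other two bridges are the drawn double bonds C4-C5 and C10-C7.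

Cutting C3-C2 and C6-C9 removes the saturated bridge whole. Its two carbons stay bonded to each other, and C9-C2 rises to a double bond, which gives the alkene `[CH2:2]=[CH:9]C(OC)OC` with the dimethoxymethyl group still on C9. No bond within that group changes. The six carbons left behind, C3, C4, C5, C6, C10 and C7, already stand in a closed ring, and they become the ring of `[cH:3]1[cH:4][cH:5][cH:6][cH:10][cH:7]1`, with C3 and C6 opposite each other. The bonds at the two bridgeheads, C3-C4, C3-C7, C5-C6 and C6-C10, gain double-bond character, while C4-C5 and C10-C7 cease to be separate double bonds.

No hydrogen moves: each of the six ring carbons keeps its one hydrogen. The reactant has three stereocentres, at C3, C6 and C9, and neither product has any. One molecule goes in and two come out. Read backwards, the step is the addition of C2 and C9 of the alkene across C3 and C6 of the ring.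

Each number in a solvent rests on single points at the gas-phase geometries, in electronic energy at B3LYP-D3(BJ)/def2-SVP, and is set against the gas phase; the barrier is counted from the minimum at the reactant end of the path; up to 0.5 kcal/mol counts as about the same. The calculation finds a barrier of 28.5 kcal/mol in the gas phase for this step. In the conductor-like model acetonitrile lowers the barrier by 0.3 kcal/mol and toluene lowers it by 0.1 kcal/mol: both count as about the same as in the gas phase. In SMD acetonitrile leaves the barrier unchanged to the tenth of a kcal/mol and toluene raises it by 0.2 kcal/mol: both count as about the same as in the gas phase. Which of the two continuum models is used, the conductor-like one or SMD, moves the barrier by no more than 0.5 kcal/mol for either solvent. By charge is meant the IAO charge. The labelled atoms are the eight carbons C2, C3, C4, C5, C6, C7, C9 and C10 as drawn, the two of the saturated bridge and the six of the final ring, and the bonds that change at them are C3-C2 and C6-C9, which break, and C9-C2, C3-C4, C3-C7, C5-C6, C6-C10, C4-C5 and C10-C7, whose orders change. The labelled atoms bear about as much charge, whatever its sign, at the transition state as at the reactant end of the path. In every 100 steps computed alike whose labelled atoms bear about as much charge, signs aside, at the transition state, acetonitrile in the conductor-like model lowers the barrier in 46, raises it in 18 and leaves it about the same in 36: this step belongs to the 36 with about the same barrier; in SMD acetonitrile leaves this step's barrier about the same.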